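`O=[C:3]=[CH:6]F.CC(C)(C)[CH:5]=[O:2]>>CC(C)(C)[C@@H:5]1[C@H:6](F)[C:3](=O)[O:2]1`

`C[CH:6]=[C:3]=O.CC(C)(C)[CH:5]=[O:2]>>CC(C)(C)[C@H:5]1[C@@H:6](C)[C:3](=O)[O:2]1`

The two reactions drawn here belong to one class: read from left to right, each is a [2+2] cycloaddition of a ketene with a carbonyl compound to a beta-lactone.

A single group separates the two structures: the fluoro member carries a fluorine atom on C6 of the ketene, and the methyl member carries a methyl group on that same atom. This group sits directly on a reacting atom: C6 gains a bond in the cycloaddition. In both ketenes, C6 also bears one hydrogen and is doubly bonded to C3, which in turn is doubly bonded to an oxygen atom. The partner is the same aldehyde in both members: its carbonyl carbon C5 bears a tert-butyl group and one hydrogen, and O2 is its carbonyl oxygen. In both members, C6-C5 forms and C3-O2 forms. Neither C6-C3 nor C5-O2 is severed: each drops to a single bond. Each product is a beta-lactone, a four-membered ring of three carbon atoms and one oxygen atom. In that ring, C5 keeps its tert-butyl group, C6 keeps its fluorine atom or methyl group, and C3 keeps its oxygen as an exocyclic carbonyl group.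

Two barriers that lie 1.0 kcal/mol or less apart count as too close to call; all barriers here are electronic energies from one level, B3LYP-D3(BJ)/def2-SVP; the geometries come from the gas phase for both media; a barrier means, for both members, the height above the separated molecules.

In the gas phase the barrier is 10.1 kcal/mol for the fluoro member and 21.2 kcal/mol for the methyl member, a gap of 11.1 kcal/mol with the fluoro member as the lower.

The fluoro member's barrier stands at 10.7 kcal/mol and the methyl member's at 21.7 kcal/mol in a conductor-like polarizable continuum model of toluene; the fluoro member's is the lower by 11.0 kcal/mol.

With the change of medium the fluoro member's barrier moves by +0.6 kcal/mol and the methyl member's by +0.5 kcal/mol; the methyl member's barrier less the fluoro member's makes a gap of +11.1 kcal/mol before the change and of +11.0 kcal/mol after, a move of 0.1 kcal/mol.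

Taking the counted pairs of the class together, 458 pairs of 356 reactions, by size, the median move is 0.5 kcal/mol for a barrier and 0.3 kcal/mol for a gap, and eight gaps of ten move by 0.7 kcal/mol or less; 335 of the pairs have a gap that is called in the gas phase: in the conductor-like model of toluene the order is kept in 318 of these, turned round in none and too close to call in 17; this pair is one of those counted.

With a further pair of the class in view, take the gap in the gas phase as the estimate of the gap in the conductor-like model of toluene, usually to within 0.7 kcal/mol; the barriers themselves move somewhat further: 0.5 kcal/mol in the median against 0.3 kcal/mol, less than twice as far; these numbers are on the change of medium alone, not on how true the continuum model is.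

This pair's gap moves by 0.1 kcal/mol, within the allowance of 0.7 kcal/mol; the fluoro member has the lower barrier in the gas phase and in the conductor-like model of toluene alike: the order holds.

How often such an estimate holds was counted on some computed cases of the class; for further cases it may hold less often.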